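What has to be made and broken in `O=[N+]([O-])c1cccc([C@H:2]([CH:7]=[CH2:4])[S:8][C:6]#[N:9])c1>>O=[N+]([O-])c1cccc(/[CH:2]=[CH:7]/[CH2:4][N:9]=[C:6]=[S:8])c1`, and what sits at the atoms involved?

The bond to make is N9-C4, and the bond to break is S8-C2. The step drawn here, read from left to right, is a [3,3]-sigmatropic rearrangement of an allylic cyanate or thiocyanate to an isocyanate or isothiocyanate.

Let us read the reactant from the left of the arrow. C2 is drawn as a stereocentre. It carries one hydrogen, the sulfur S8, the alkene carbon C7 and a benzene ring with a nitro group meta to C2. S8 links C2 to C6, and C6 is the carbon of a cyano group, triple-bonded to N9. C7 carries one hydrogen and is double-bonded to C4, a terminal methylene carbon with two hydrogens.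

Now the changes at these atoms. S8 leaves C2, and N9 bonds to C4 at the other end of the three-carbon chain. C2-C7 rises to a double bond, and C7-C4 drops to a single bond. C6-S8 rises to a double bond, and N9-C6 goes from a triple to a double bond.

In the product, C2 carries one hydrogen and the benzene ring and is no longer a stereocentre, and the double bond C2-C7 is drawn trans. C4 keeps its two hydrogens and now carries the isothiocyanate group through N9, with C6 between N9 and S8. At the saddle point, the reacting atoms S8, C2, C7, C4, N9 and C6 form a ring of six atoms.

The level is B3LYP-D3(BJ)/def2-SVP throughout, and the kind of energy is electronic; the zero of every barrier is the reactant at its lowest located minimum; every structure stays as optimised in the gas phase; a solvent model changes the energy alone. This step has a barrier of 11.3 kcal/mol in a conductor-like polarizable continuum model of acetonitrile and one of 9.9 kcal/mol in the SMD (solvation model based on density) continuum model of acetonitrile, and the shift is -1.4 kcal/mol. Looking at all 384 counted steps of this class, the same change of model shifts the barrier by -0.7 kcal/mol in the median, and by -1.3 kcal/mol to -0.3 kcal/mol in eight of ten; this step is one of the counted; it lies below that span. Where a further step of this class comes in, to get the barrier in the SMD model of acetonitrile, take 0.7 kcal/mol off the one in the conductor-like model of acetonitrile, the margin being 0.6 kcal/mol, the span's greatest distance from the median; the margin takes up the spread of the shift: how near a continuum model comes to a real solvent is another matter; at 0.6 kcal/mol the margin is over half of the median's 0.7 kcal/mol: the rule says which way the barrier shifts rather than how far. For the step at hand, 11.3 kcal/mol less 0.7 kcal/mol gives 10.6 kcal/mol; computed in the SMD model of acetonitrile, the barrier is 9.9 kcal/mol, so that 0.7 kcal/mol lies between the two, outside the margin; had nothing been taken off, 1.4 kcal/mol would lie between the two. On the same geometries the more reliable ωB97M-V/def2-TZVP puts this step's gas-phase barrier 10.2 kcal/mol higher than B3LYP-D3(BJ)/def2-SVP does.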